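I start at the reactant end, with every bond still as drawn. The whole step in one line: `N#CC[Se:1]CC#N.C1CC1[C:6](=[O:9])[O:2][OH:5]>>N#CC[Se:1](CC#N)=[O:5].C1CC1[C:6]([OH:9])=[O:2]`. The step drawn here, read from left to right, is an oxidation of a selenide to the selenoxide by a peracid.

I read the molecules one at a time. In `N#CC[Se:1]CC#N` the atom Se1 has two carbon neighbours, and each of them is a methylene carbon with a cyano group on it. The two arms are identical. In `C1CC1[C:6](=[O:9])[O:2][OH:5]` a three-membered carbon ring is attached to C6. C6 holds O9 by a double bond and O2 by a single bond. O2 is joined to O5, and O5 carries H5. That is the chain I have to watch: C6, O2, O5, H5.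

Now the right-hand side. In `N#CC[Se:1](CC#N)=[O:5]` O5 stands on Se1. In `C1CC1[C:6]([OH:9])=[O:2]` the former H5 stands on O9, and O2 is the doubly bonded oxygen on C6. O2 stays on C6 on both sides of the arrow. The ring and the two cyano groups are the same on both sides too.

So I write down the changes. Two bonds form: Se1-O5 and H5-O9. Two bonds break: O5-H5 and O5-O2. As drawn, C6-O9 drops to a single bond and O2-C6 rises to a double bond. O5 belongs to three of the four bonds that form or break. So the oxygen that reaches selenium is O5, and the hydrogen that reaches O9 is H5. I commit to this reading of the drawing and move on.

Two conventions come next. Energies are given in electronic energy at B3LYP-D3(BJ)/def2-SVP in the gas phase and a barrier is counted from the complex of the two partners, unless something else is named. Also, the charges are IAO charges and the bond orders are of Wiberg's kind, in the IAO basis.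

I take the path from the reactant end toward the product end, one question at a time. Where does the transition state lie? The transition state lies at 52% of the stretch of the path in which the bonds change. How far have the four bonds come by then? Early or late is judged here by the bond orders: on average the four forming and breaking bonds have come 31% of their way at the transition state (early under 40%, late over 60%), which makes it early; the place on the way, in per cent of the stretch, is a second measure.

The atoms to look at now are Se1 and O2, each against O5. 50% of the way along the stretch of the path in which the bonds change, the electronic energy at B3LYP-D3(BJ)/def2-SVP in the gas phase lies 14.8 kcal/mol above the complex of the two partners; Se1-O5 measures 2.16 Å (bond order 0.49), H5-O9 measures 1.58 Å (0.18), O5-H5 measures 1.02 Å (0.69), O5-O2 measures 1.87 Å (0.47). The climb itself comes out as a barrier of 14.8 kcal/mol above the complex of the two partners, in electronic energy at B3LYP-D3(BJ)/def2-SVP in the gas phase. Beside it stands a barrier of 24.2 kcal/mol above the complex of the two partners, in electronic energy at ωB97M-V/def2-TZVP//B3LYP-D3(BJ)/def2-SVP in the gas phase.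

Do the bonds change together or one after the other? Along the path O5-H5 lags behind Se1-O5, and along the path H5-O9 lags behind O5-O2. Along the path H5-O9 and O5-H5 change together. Along the path the bonds change in one stage. How does O5-H5 stand at the transition state? At the transition state, O5-H5 is less advanced than Se1-O5, and at the transition state, O5-H5 is less advanced than O5-O2.

I turn to H5 and its bonds to O5 and O9. 99% of the way along the stretch of the path in which the bonds change, the electronic energy at B3LYP-D3(BJ)/def2-SVP in the gas phase lies 5.5 kcal/mol below the complex of the two partners; Se1-O5 measures 1.80 Å (bond order 1.06), H5-O9 measures 1.01 Å (0.66), O5-H5 measures 1.54 Å (0.19), O5-O2 measures 2.26 Å (0.06). The path goes on beyond the point at 99% of that stretch: the energy there is still 33.5 kcal/mol above the minimum at the product end of the path. The calculation finds a -39.0 kcal/mol reaction energy between the minima at the two ends of the path, in electronic energy at B3LYP-D3(BJ)/def2-SVP in the gas phase.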